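`Fc1cccc([N:8]=[N+:2]=[N-:7])c1.N#C[C:3]#[C:5]C#N>>N#C[c:3]1[n:8](-c2cccc(F)c2)[n:2][n:7][c:5]1C#N`

`C[Si](C)(C)[N:8]=[N+:2]=[N-:7].N#C[C:3]#[C:5]C#N>>C[Si](C)(C)[n:8]1[n:2][n:7][c:5](C#N)[c:3]1C#N`

Each of the two reactions drawn here, read from left to right, is a 1,3-dipolar cycloaddition of an azide to an alkyne.

In both reactions the alkyne is the same molecule: C3 and C5 are joined by a triple bond, and each of these two carbon atoms carries a cyano group. The azide function is common to both as well: a chain of three nitrogen atoms, N8, N2 and N7, with a formal positive charge on the central N2 and a formal negative charge on the terminal N7. The new bonds are also the same in both reactions: N8-C3 forms and N7-C5 forms, and no bond drawn in the reactants breaks. One group differs, and it sits directly on N8, the atom at which the new bond N8-C3 forms. In the 3-fluorophenyl member, N8 is bonded to a carbon atom of a benzene ring, and a fluorine atom stands meta to that carbon atom. In the trimethylsilyl member, N8 is bonded to a silicon atom that carries three methyl groups. Each product is a triazole: a five-membered ring of three nitrogen atoms and two carbon atoms, running N8, N2, N7, C5, C3. The cyano groups remain on C3 and C5, which are neighbours in the ring, and the varied group remains on N8, which is the ring neighbour of C3.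

The zero of both barriers is the separated molecules; the numbers compared are electronic energies at B3LYP-D3(BJ)/def2-SVP; no lower barrier is named where the two lie within 1.0 kcal/mol; the geometries come from the gas phase for both media.

The 3-fluorophenyl member's barrier stands at 13.1 kcal/mol and the trimethylsilyl member's at 11.0 kcal/mol in the gas phase: the two lie 2.1 kcal/mol apart, and the trimethylsilyl member has the lower barrier.

In a conductor-like polarizable continuum model of acetonitrile, the 3-fluorophenyl member has a barrier of 12.8 kcal/mol and the trimethylsilyl member one of 10.6 kcal/mol; between the two lies a gap of 2.2 kcal/mol, the trimethylsilyl member being the lower.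

The barriers move by -0.3 kcal/mol for the 3-fluorophenyl member and by -0.4 kcal/mol for the trimethylsilyl member between the gas phase and the conductor-like model of acetonitrile; the gap, the trimethylsilyl member's barrier less the 3-fluorophenyl member's, goes from -2.1 kcal/mol to -2.2 kcal/mol: a move of 0.1 kcal/mol.

Among 510 counted pairs that 385 reactions of the class form, a single barrier moves by a median of 1.9 kcal/mol, the gap of a pair by a median of 0.3 kcal/mol, signs left aside; eight of ten gaps stay within 0.9 kcal/mol; where the gap is called in the gas phase, in 267 pairs, the order holds in the conductor-like model of acetonitrile in 222, turns in none and is too close to call in 45; the count takes in this pair too.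

For a further pair of this class, the gap in the gas phase carries over to the conductor-like model of acetonitrile as it is, within 0.9 kcal/mol in eight cases of ten; a barrier by itself moves by 1.9 kcal/mol in the median, at least twice as far as a gap (0.3 kcal/mol); these numbers leave aside how near the continuum model comes to the truth.

For this pair the gap's move is 0.1 kcal/mol: within the 0.9 kcal/mol that covers eight cases of ten; and the order stands: the lower barrier is the trimethylsilyl member's in the gas phase and in the conductor-like model of acetonitrile.

How often such an estimate holds was counted on some computed cases of the class; for further cases it may hold less often.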